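The question is how high the barrier of the step `C[C:4](=[O:8])[C:7](c1ccco1)=[C:9]=[O:5].[CH:6]#[CH:3]>>C[c:4]1[o:8][cH:6][cH:3][c:9](=[O:5])[c:7]1-c1ccco1` lies and what its transition state looks like.

The forecaster saw only the structures, the bonds that change, the level, the medium and what was asked; it saw no number of the calculation. As drawn, from left to right, this step is a [4+2] cycloaddition of an alpha-oxoketene with an alkyne to a 4H-pyran-4-one. Partner A is `C[C:4](=[O:8])[C:7](=[C:9]=[O:5])c1ccco1`, which bears C4, O5, C7, O8 and C9, and partner B is `[CH:6]#[CH:3]`, which bears C3 and C6. In the drawing, C9 is the central carbon of the ketene, double-bonded to C7 and to O5. C4 carries the methyl group and the carbonyl oxygen O8, and it is joined to C7, which carries the furan ring. O8-C6 and C9-C3 form in this step. The product carries a new six-membered ring with a ring carbonyl.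

The forecaster reasoned that the central ketene carbon C9 would be the most electrophilic atom of the system. It reasoned that C3 should attack there and that C9-C3 should be the shorter forming bond at the saddle point. The forecaster thought the lone pair of the acyl oxygen O8 would reach an unactivated alkyne carbon only weakly. O8-C6 should therefore stay long at the saddle point. The forecaster judged acetylene a poor partner and the ketene carbon highly reactive, and it reasoned that these two would settle the height of the barrier. The forecaster expected a strongly exothermic step, with delocalization in the new ring and two new sigma bonds paying for it. It concluded that the transition state should be early.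

Now the calculation. The optimised saddle point has a single imaginary frequency of 475i cm-1, and the path has a single stage. The carbon-carbon contact there comes out as a C9-C3 distance of 2.05 Å at the transition state. The forecast of 2.10 Å for C9-C3 came out 0.05 Å too long, which counts as a hit. The carbon-oxygen contact comes out as an O8-C6 distance of 2.19 Å. The forecast of 2.60 Å for O8-C6 came out 0.41 Å too long. The two contacts end as a C9-C3 distance of 1.47 Å at the product end of the path and an O8-C6 distance of 1.35 Å.

How far have the bonds come? By bond order is meant the Wiberg bond order in the IAO basis, by charge the IAO charge, at B3LYP-D3(BJ)/def2-SVP. The saddle point has C9-C3 with a bond order of 0.34 at the transition state and O8-C6 with a bond order of 0.19. Among the bonds already present, the same structure has C6-C3 with a bond order of 2.54, C4-C7 with a bond order of 1.18 and C7-C9 with a bond order of 1.34. The two carbon-oxygen bonds of partner A stand as O8-C4 with a bond order of 1.61 and C9-O5 with a bond order of 1.98. C9-C3 has made 32% of its change in bond order, and O8-C6 has made 16% of its change in bond order. On average the two forming bonds stand at 24% of their change in bond order. As to the look of the saddle point, the blind forecast that the transition state would be early holds: the saddle point is early.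

The energies come next. Unless something else is named, an energy here is an electronic energy at ωB97M-V/def2-TZVP on geometries from B3LYP-D3(BJ)/def2-SVP in the gas phase, and a barrier is counted from the separated molecules. Which pair of frontier orbitals stands closest? Partner A has the HOMO of partner A at -6.0 eV at B3LYP-D3(BJ)/def2-SVP and the LUMO of partner A at -1.7 eV at B3LYP-D3(BJ)/def2-SVP. Partner B has the HOMO of partner B at -8.0 eV at B3LYP-D3(BJ)/def2-SVP and the LUMO of partner B at 1.0 eV at B3LYP-D3(BJ)/def2-SVP. The gap from the HOMO of partner B to the LUMO of partner A at B3LYP-D3(BJ)/def2-SVP, 6.3 eV, is smaller than the gap from the HOMO of partner A to the LUMO of partner B at B3LYP-D3(BJ)/def2-SVP, 6.9 eV. Where does the charge go? Partner B has given up 0.13 e of charge at the transition state, and partner A has taken up 0.13 e of charge at the transition state.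

For the whole step the calculation has a reaction energy of -59.5 kcal/mol in electronic energy between the separate, relaxed molecules of the two sides at ωB97M-V/def2-TZVP//B3LYP-D3(BJ)/def2-SVP in the gas phase. What does it cost to reach the saddle point? The 19.3 kcal/mol of electronic energy to distort partner A, the 7.1 kcal/mol of electronic energy to distort partner B and the electronic interaction energy of -8.9 kcal/mol between them add up to the barrier of 17.5 kcal/mol in electronic energy above the separated molecules at B3LYP-D3(BJ)/def2-SVP in the gas phase. The saddle point then stands at a barrier of 23.3 kcal/mol in electronic energy above the separated molecules at ωB97M-V/def2-TZVP//B3LYP-D3(BJ)/def2-SVP in the gas phase. The blind forecast of 23.0 kcal/mol for the barrier in electronic energy above the separated molecules at ωB97M-V/def2-TZVP//B3LYP-D3(BJ)/def2-SVP in the gas phase came out 0.3 kcal/mol too low, which counts as a hit.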